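Trust the drawing and nothing else at this stage: `Cl[C:2]([CH:5]=[C:9]=[O:7])=[O:4].FC(F)C[CH:10]=[O:6]>>FC(F)C[C@H:10]1[O:4][C:2](Cl)=[CH:5][C:9](=[O:7])[O:6]1`. C2 carries a chlorine and a double bond to O4, and it is joined to C5. C5 is double-bonded to C9, and C9 is double-bonded to O7, a cumulated arrangement. C10 is an aldehyde carbon, double-bonded to O6, and it bears a difluoroethyl group. Two bonds form, O4-C10 and C9-O6. The drawn product holds a six-membered ring.

As drawn, from left to right, this step is a [4+2] cycloaddition of an alpha-oxoketene with a carbonyl compound to a 1,3-dioxin-4-one.

From the structures one would expect C9 to be strongly electrophilic, since the acid chloride carbonyl should pull density out of the ketene. The forecaster reasoned that O6 would be the nucleophile, and it thought the difluoroethyl group would dampen that role. The forecaster expected C9-O6 to form ahead of O4-C10, since O4 should be a poor nucleophile. The reactive ketene should keep the barrier down, and the forecaster expected the aldehyde to raise it a bit. The transition state should lie roughly midway. One continuous stage should carry the path, with no intermediate plateau.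

For what comes now, the level is B3LYP-D3(BJ)/def2-SVP in the gas phase and the energies are given in electronic energy, unless something else is named; a barrier is counted from the complex of the two partners. Charges are IAO charges and bond orders are Wiberg bond orders in the IAO basis.

Take O4, C10, C9 and O6 at a point of the path: how far apart are they, and at what energy? At 1% of the stretch of the path in which the bonds change the electronic energy at B3LYP-D3(BJ)/def2-SVP in the gas phase is 4.4 kcal/mol above the complex of the two partners, with O4-C10 at 2.59 Å (bond order 0.02), C9-O6 at 2.35 Å (0.09).

Does C9-O6 really change ahead of O4-C10? The blind forecast that C9-O6 would change before O4-C10 along the path has the numbers leaning for it: they put C9-O6 ahead, though not by enough on every measure for a firm call.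

Where exactly does the saddle point lie? The transition state lies at 52% of the stretch of the path in which the bonds change. The blind forecast that the transition state would be central does not hold: the two forming bonds have made 30% of their change in bond order at the transition state, on average: by that measure (under 40% early, over 60% late) it is early; where it lies on the way, in per cent of the stretch, is another measure.

How high is it, then? The calculation gives a barrier of 10.9 kcal/mol in electronic energy above the complex of the two partners at ωB97M-V/def2-TZVP//B3LYP-D3(BJ)/def2-SVP in the gas phase. Along the path itself the barrier is a barrier of 7.5 kcal/mol in electronic energy above the complex of the two partners at B3LYP-D3(BJ)/def2-SVP in the gas phase. The blind forecast of 15.0 kcal/mol for the barrier in electronic energy above the complex of the two partners at B3LYP-D3(BJ)/def2-SVP in the gas phase came out 7.5 kcal/mol too high.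

Does the path pause anywhere? The blind forecast that the path would run in one stage holds: the path has a single stage.

What is left of the gap between O4 and C10, and between C9 and O6, on the far side of the saddle point? At 97% of the stretch of the path in which the bonds change the electronic energy at B3LYP-D3(BJ)/def2-SVP in the gas phase is 9.1 kcal/mol below the complex of the two partners, with O4-C10 at 1.52 Å (bond order 0.81), C9-O6 at 1.41 Å (0.92). At 97% of that stretch the path is not yet at its end: the energy there lies 4.6 kcal/mol above the minimum at the product end of the path. The calculation puts the step at a reaction energy of -13.7 kcal/mol in electronic energy between the minima at the two ends of the path at B3LYP-D3(BJ)/def2-SVP in the gas phase.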